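The forecaster could see the structures of the substrate and the allyl bromide and the two bonds that change, but it could see no calculated number. The reaction is `O=C(Nc1cc(C(C)(C)C)on1)[C@@H]1CCCC[N:4]1CC1CC1.[Br:2][CH2:7]C=C>>C=C[CH2:7][N@@+:4]1(CC2CC2)CCCC[C@H]1C(=O)Nc1cc(C(C)(C)C)on1.[Br-:2]`. What happens here is an SN2 attack on an alkyl halide by a tertiary amine. In the substrate N4 is a tertiary ring nitrogen that bears the cyclopropylmethyl group. Its neighbouring ring carbon bears the carboxamide, whose nitrogen is joined to an isoxazole ring with a tert-butyl group. In the allyl bromide C7 stands between Br2 and the vinyl group. Between the two sides N4-C7 forms and C7-Br2 breaks. In the product N4 is a positively charged nitrogen bonded to four carbons, and Br2 is a bromide anion.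

The forecaster reasoned that two neutral partners would become a separated pair of charges. It thought that the vinyl group next to C7 would ease the attack and that bromide would leave readily. The forecaster judged that quaternizing N4 would cost energy, given the groups around that nitrogen. The forecaster argued that the carboxamide would make N4 slightly less nucleophilic. The amide hydrogen was thought to sit close enough to offer a positive region near the leaving bromide, which should offset the penalty for separating charge. The same contact should also stabilize the reactants a little, so the gain should be partial. It reasoned that simple substitutions of amines on alkyl bromides would give a reference value, that the allylic carbon and the amide hydrogen would bring the barrier under it, and that the groups around N4 would push it back up. It expected the carbon-bromine bond to be well stretched at the saddle point and the forming N4-C7 bond to stay somewhat long.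

Both energies and geometries are those of OrbMol v2 (a neural network potential). The zero is the two partners' complex, with gas-phase electronic energy, unless said otherwise. For this displacement the calculation arrives at a 40.1 kcal/mol barrier; the blind guess of 19.0 kcal/mol for the barrier lies 21.1 kcal/mol under the calculated value. The barrier rests on a single initial conformer.

GFN2-xTB supplied charges and Wiberg bond orders. The two changing bonds show N4-C7 with a bond order of 0.37 in the transition structure and C7-Br2 with a bond order of 0.41. The substrate has given up charge at the saddle point, and the allyl bromide has taken up charge at the saddle point.

Turning to the lengths, the reactant has C7-Br2 measuring 1.96 Å at the reactant end. The computed saddle point has C7-Br2 measuring 2.64 Å at the saddle. The forecast of 2.50 Å for C7-Br2 is 0.14 Å shorter than the calculated value. The product shows N4-C7 of length 1.52 Å at the path's product end. The saddle point, for its part, has N4-C7 at 2.00 Å at the saddle point; the guess of 2.10 Å for N4-C7 is 0.10 Å longer than the calculated value. The potential was fitted to ωB97M-V/def2-TZVPD.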